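What can be read off the drawn structures alone? The alkene partner is `CC(=O)N(C)[C:1](C)=[CH2:4]`. Its carbon C1 carries a methyl group and the nitrogen of an amide, and that nitrogen bears a methyl group and an acetyl group of its own. C4 is a plain methylene end. The other partner is the peracid `C[C:8](=[O:9])[O:2][OH:7]`. Here O7 is the outer oxygen of the peroxide unit and carries H7. O2 is the inner oxygen, joined to the carbonyl carbon C8. O9 is the carbonyl oxygen.

Which bonds have to change on the way to `CC(=O)N(C)[C@@:1]1(C)[CH2:4][O:7]1` and `C[C:8]([OH:9])=[O:2]`? C4-O7 forms and C1-O7 forms, so a three-membered ring closes in the product. O7-O2 breaks. O7-H7 breaks and H7-O9 forms, which moves the hydrogen across to the other oxygen of the acid. C4-C1 drops to a single bond, as does C8-O9, and C8-O2 rises to a double bond.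

What would one say without a calculation? The forecaster reasoned that the nitrogen lone pair and the methyl group make the double bond a good nucleophile toward O7, so it expected the barrier to be low. The forecaster thought that the peroxide bond is the weak link and would stretch as the alkene comes in. It reasoned that the hydrogen would move only once charge had gathered on O2, so O7-O2 should change before O7-H7. The forecaster argued that two strong carbon-oxygen bonds replace one weak bond and the alkene's π bond, so the saddle should come early. It expected the whole event to run as one continuous stage.

Before any number can be weighed, its meaning has to be fixed. On the energies: unless something else is named, an energy here is an electronic energy at B3LYP-D3(BJ)/def2-SVP in the gas phase, and a barrier is counted from the complex of the two partners. On the other quantities: charges are IAO charges and bond orders are Wiberg bond orders in the IAO basis.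

Where on the path does the saddle point stand? In the calculation, the transition state lies at 17% of the stretch of the path in which the bonds change. What there is to look at in the molecule at that place is the two carbon-oxygen contacts side by side, the peroxide bond, and the hydrogen between its two oxygens: 17% into the stretch of the path in which the bonds change, the electronic energy at B3LYP-D3(BJ)/def2-SVP in the gas phase stands at 21.7 kcal/mol above the complex of the two partners; C4-O7 is 2.11 Å long (bond order 0.30), C1-O7 is 2.37 Å long (0.13), H7-O9 is 1.74 Å long (0.11), O7-H7 is 0.99 Å long (0.76), O7-O2 is 1.79 Å long (0.56). As to position, the blind forecast that the transition state would be early holds: judged by how far the bond changes have come, the transition state is early.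

How high is the climb? The optimised path has a 21.7 kcal/mol barrier in electronic energy above the complex of the two partners at B3LYP-D3(BJ)/def2-SVP in the gas phase. Single points on the same geometries yield a 29.7 kcal/mol barrier in electronic energy above the complex of the two partners at ωB97M-V/def2-TZVP//B3LYP-D3(BJ)/def2-SVP in the gas phase. Against the first of these values, the blind forecast of 13.0 kcal/mol for the barrier in electronic energy above the complex of the two partners at B3LYP-D3(BJ)/def2-SVP in the gas phase was 8.7 kcal/mol too low.

Do the two ends of the alkene bind O7 alike? At the saddle, C4-O7 is further along than C1-O7 at the transition state, and along the path C4-O7 changes before C1-O7. How the hydrogen leaves one oxygen and reaches the other is the next thing to know: along the path H7-O9 and O7-H7 change together. That leaves the peroxide bond to be set against the bond to hydrogen. The blind forecast that O7-O2 would change before O7-H7 along the path holds: along the path O7-H7 lags behind O7-O2.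

Is this a single sweep of all the bonds? Concerning the shape of the path, the forecast that the path would run in one stage does not hold: the path runs in two stages through a single transition state, with no minimum between them.

What remains to be checked is the product end, where the ring bond at C1 and the place of H7 are the things to inspect: 98% into the stretch of the path in which the bonds change, the electronic energy at B3LYP-D3(BJ)/def2-SVP in the gas phase stands at 32.6 kcal/mol below the complex of the two partners; C4-O7 is 1.40 Å long (bond order 0.95), C1-O7 is 1.65 Å long (0.71), H7-O9 is 1.01 Å long (0.68), O7-H7 is 1.55 Å long (0.17), O7-O2 is 2.69 Å long (0.00).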